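`N[NH:3][C:9](=O)C[CH2:4][CH:8]=O`

Four bonds change in this step. C4-C9 forms and N3-C8 forms, while C4-C8 breaks and N3-C9 breaks.

What do these changes do to the chain? In `N[NH:3][C:9](=O)C[CH2:4][CH:8]=O` the nitrogen N3 is bonded to the carbonyl carbon C9, and the methylene carbon C4 carries the aldehyde carbon C8. One further methylene group joins C9 to C4. When C4 binds to C9, these three carbon atoms close a ring, and the product is `O=[C:9]1C[CH2:4]1`. The aldehyde carbon C8 passes to N3, and with the terminal amino group still on N3 this gives `N[NH:3][CH:8]=O`. The whole change is `N[NH:3][C:9](=O)C[CH2:4][CH:8]=O>>O=[C:9]1C[CH2:4]1.N[NH:3][CH:8]=O`.

Which atoms have to come near each other at the saddle point? They are N3, C9, C4 and C8, and there the reacting atoms form a ring of four atoms. The saddle point and the minima on both sides of it were optimised at B3LYP-D3(BJ)/def2-SVP in the gas phase. Every other level enters as a single point on those structures.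

How are the energies counted? On this point, what follows is electronic energy at B3LYP-D3(BJ)/def2-SVP in the gas phase wherever nothing else is named, with each barrier counted from the minimum at the reactant end of the path.

How much does the height of the barrier depend on the level at which the energy is taken, and which way does it move? Two other levels are at hand, and they are taken in turn.

What does it do to leave the dispersion term out and keep the rest of the level? The calculation gives this answer: in electronic energy in the gas phase, the change from B3LYP-D3(BJ)/def2-SVP to B3LYP/def2-SVP//B3LYP-D3(BJ)/def2-SVP moves the barrier, counted from the minimum at the reactant end of the path, by 0.5 kcal/mol, which counts as about the same.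

What does the other level do, which differs in both parts of its name? Here the calculation finds that, in electronic energy in the gas phase, the change from B3LYP-D3(BJ)/def2-SVP to M06-2X/def2-TZVP//B3LYP-D3(BJ)/def2-SVP lowers the barrier, counted from the minimum at the reactant end of the path, by 2.4 kcal/mol.

How high, then, is the barrier at each of the three levels? According to the calculation, with the saddle point and the minima on both sides kept as optimised at B3LYP-D3(BJ)/def2-SVP, the barrier in electronic energy above the minimum at the reactant end of the path in the gas phase comes to 76.3 kcal/mol at B3LYP-D3(BJ)/def2-SVP, 76.8 kcal/mol at B3LYP/def2-SVP and 73.9 kcal/mol at M06-2X/def2-TZVP.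

Where does the product pair lie relative to the open chain? At the geometry's own level the calculation gives a 38.1 kcal/mol reaction energy in electronic energy between the minima at the two ends of the path at B3LYP-D3(BJ)/def2-SVP in the gas phase. The second level gives a 36.7 kcal/mol reaction energy in electronic energy between the minima at the two ends of the path at B3LYP/def2-SVP//B3LYP-D3(BJ)/def2-SVP in the gas phase. From the third level comes a 36.5 kcal/mol reaction energy in electronic energy between the minima at the two ends of the path at M06-2X/def2-TZVP//B3LYP-D3(BJ)/def2-SVP in the gas phase.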